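What is the barrier of the step `C[N:5]=[N+:2]=[N-:6].CC(C)/[CH:3]=[CH:7]/C>>CC(C)[C@H:3]1[N:5](C)[N:2]=[N:6][C@@H:7]1C`, and how many different numbers can that one word cover? The azide carries its methyl group on N5, N2 stands in the middle of the chain, and N6 at the end bears no substituent. The alkene carries an isopropyl group on C3 and a methyl group on C7. As drawn, from left to right, this step is a 1,3-dipolar cycloaddition of an azide to an alkene. The new bonds are N5-C3 and N6-C7, C3-C7 drops to a single bond, and N5-N2 drops to a single bond. At the transition state the reacting atoms form a ring of five atoms.

From these structures one would expect a poor match. The forecaster judged the azide unactivated, with no electron-withdrawing or electron-donating group on it. The forecaster reasoned that a plain dialkyl alkene would be a poor partner. It reasoned that this orbital mismatch would raise the barrier, and it expected the alkyl groups on both reacting carbons to raise it further. For the overall energy, the forecaster reasoned that sigma bonds replacing a pi bond and the cumulated nitrogen system would release energy, and it expected the new ring to give part of that back.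

A number needs a convention first. The setting, unless another is named: electronic energy, ωB97M-V/def2-TZVP//B3LYP-D3(BJ)/def2-SVP, the gas phase, with a barrier measured from the separated molecules. The calculation gives a barrier of 20.7 kcal/mol in electronic energy above the separated molecules at ωB97M-V/def2-TZVP//B3LYP-D3(BJ)/def2-SVP in the gas phase. The blind forecast of 26.0 kcal/mol for the barrier in electronic energy above the separated molecules at ωB97M-V/def2-TZVP//B3LYP-D3(BJ)/def2-SVP in the gas phase turned out 5.3 kcal/mol too high.

That figure is only the start of the ladder of energy kinds. The first correction brings a barrier of 22.1 kcal/mol in electronic energy with zero-point energy above the separated molecules at ωB97M-V/def2-TZVP//B3LYP-D3(BJ)/def2-SVP in the gas phase. Next comes a barrier of 21.4 kcal/mol in enthalpy above the separated molecules at ωB97M-V/def2-TZVP//B3LYP-D3(BJ)/def2-SVP in the gas phase. The move to free energy brings a barrier of 34.9 kcal/mol in free energy (harmonic, 1 atm) above the separated molecules at ωB97M-V/def2-TZVP//B3LYP-D3(BJ)/def2-SVP in the gas phase. The low-mode treatment gives a barrier of 35.2 kcal/mol in free energy (low modes after Grimme, 1 atm) above the separated molecules at ωB97M-V/def2-TZVP//B3LYP-D3(BJ)/def2-SVP in the gas phase. The standard state of a free energy for dissolved molecules is the fixed concentration at which every species is taken to stand. That standard state brings a barrier of 33.0 kcal/mol in free energy (harmonic, 1 M) above the separated molecules at ωB97M-V/def2-TZVP//B3LYP-D3(BJ)/def2-SVP in the gas phase. Both changes at once bring a barrier of 33.3 kcal/mol in free energy (low modes after Grimme, 1 M) above the separated molecules at ωB97M-V/def2-TZVP//B3LYP-D3(BJ)/def2-SVP in the gas phase.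

The structures now stay fixed, and only the method changes. Level after level on the same structures (the saddle point and the minima on both sides, from B3LYP-D3(BJ)/def2-SVP), the barrier in electronic energy above the separated molecules in the gas phase reads 14.3 kcal/mol at B3LYP-D3(BJ)/def2-SVP, 13.4 kcal/mol at B3LYP-D3(BJ)/6-31G(d), 17.6 kcal/mol at M06-2X/6-31G(d), 18.3 kcal/mol at ωB97X-D/def2-SVP and 20.7 kcal/mol at ωB97M-V/def2-TZVP. Within the same functional, in electronic energy in the gas phase, the change from B3LYP-D3(BJ)/def2-SVP to B3LYP-D3(BJ)/6-31G(d)//B3LYP-D3(BJ)/def2-SVP moves the barrier, counted from the separated molecules, by 0.9 kcal/mol: the two values count as about the same. Among the other functionals, in electronic energy in the gas phase, the change from B3LYP-D3(BJ)/def2-SVP to M06-2X/6-31G(d)//B3LYP-D3(BJ)/def2-SVP raises the barrier, counted from the separated molecules, by 3.3 kcal/mol. In the same way, in electronic energy in the gas phase, the change from B3LYP-D3(BJ)/def2-SVP to ωB97X-D/def2-SVP//B3LYP-D3(BJ)/def2-SVP raises the barrier, counted from the separated molecules, by 4.0 kcal/mol.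

Continuum models of two solvents come last. Going from the gas phase to a conductor-like polarizable continuum model of acetonitrile at B3LYP-D3(BJ)/def2-SVP, in electronic energy, raises the barrier, counted from the separated molecules, by 1.1 kcal/mol. In turn, going from the gas phase to the SMD (solvation model based on density) continuum model of acetonitrile at B3LYP-D3(BJ)/def2-SVP, in electronic energy, moves the barrier, counted from the separated molecules, by 0.0 kcal/mol: the two values count as about the same. For the second solvent, going from the gas phase to a conductor-like polarizable continuum model of toluene at B3LYP-D3(BJ)/def2-SVP, in electronic energy, moves the barrier, counted from the separated molecules, by 0.7 kcal/mol: the two values count as about the same. Its other model completes the set: going from the gas phase to the SMD (solvation model based on density) continuum model of toluene at B3LYP-D3(BJ)/def2-SVP, in electronic energy, moves the barrier, counted from the separated molecules, by 0.4 kcal/mol: the two values count as about the same.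

What remains is where the step leads. The step has a reaction energy that comes to -33.2 kcal/mol in electronic energy between the separate, relaxed molecules of the two sides at ωB97M-V/def2-TZVP//B3LYP-D3(BJ)/def2-SVP in the gas phase. The blind forecast of -25.0 kcal/mol for the reaction energy in electronic energy between the separate, relaxed molecules of the two sides at ωB97M-V/def2-TZVP//B3LYP-D3(BJ)/def2-SVP in the gas phase turned out 8.2 kcal/mol too high. The path has a reaction energy that comes to -29.6 kcal/mol in electronic energy between the minima at the two ends of the path at ωB97M-V/def2-TZVP//B3LYP-D3(BJ)/def2-SVP in the gas phase. The same path shows a reaction energy that comes to -25.5 kcal/mol in electronic energy between the minima at the two ends of the path at B3LYP-D3(BJ)/def2-SVP in the gas phase.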